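On seeing `CC(=O)O[C:9]([CH:8]=[CH2:4])=[CH2:7].FC[CH:6]=[O:3]>>CC(=O)O[C:9]1=[CH:8][CH2:4][C@@H:6](CF)[O:3][CH2:7]1`, the forecaster thought of the carbonyl group of the aldehyde adding across the two ends of the diene. As drawn, from left to right, this step is a hetero-Diels-Alder reaction of a diene with a heterodienophile. Partner A is `[CH2:4]=[CH:8][C:9](=[CH2:7])OC(C)=O`, which bears C4, C7, C8 and C9, and partner B is `[O:3]=[CH:6]CF`, which bears O3 and C6.

Before anything is estimated, what can be read off the drawing alone? Two bonds form, C4-C6 and C7-O3, and the product holds a ring of six atoms. C8-C9 rises to a double bond, while C4-C8, C9-C7 and C6-O3 each drop to a single bond. The ester oxygen stands on C9, and the fluoromethyl group stands on C6.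

What could somebody holding only this drawing say about the two new bonds? The forecaster reasoned that the ester oxygen should raise electron density at C7. It judged that C6 should be the electrophilic end of partner B and that O3 should be the nucleophilic end. The forecaster concluded that the bonds as drawn would pair C6 with the less activated terminus C4. It expected C4-C6 to be short at the transition state for that reason. The forecaster thought that C7 would have to attack an oxygen bearing lone pairs, and that C7-O3 should stay long.

And the height of the climb? The forecaster argued that carbonyl dienophiles should be poor partners for simple dienes without a Lewis acid, and that this should show in the barrier. The forecaster pictured the transition state as roughly central.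

The drawing can take the argument no further, and the numbers have to answer from here. What kind of point has the calculation located? The transition state carries a single imaginary frequency of 568i cm-1. There the reacting atoms form a ring of six atoms, in the endo arrangement. Along the path the bonds change in one stage.

Now the distances, one bond at a time. The optimised structure has C4-C6 at 2.02 Å at the transition state. The forecast of 2.02 Å for C4-C6 was exactly right, which counts as a hit. What of the other new bond? The same structure has C7-O3 at 2.04 Å. The forecast of 2.55 Å for C7-O3 was 0.51 Å too long. A distance needs a yardstick, and the end of the path supplies one, with C4-C6 at 1.53 Å at the product end of the path and C7-O3 at 1.41 Å. Which atoms move in the crossing itself? Of the stretching of the two forming bonds in the imaginary mode, C4-C6 makes up 65%, and of the stretching of the two forming bonds in the imaginary mode, C7-O3 makes up 35%.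

Next comes the electronic side of the same structure. Charges are IAO charges and bond orders are Wiberg bond orders in the IAO basis. How much bonding do those distances carry? The calculation finds a bond order of 0.47 for C4-C6 at the transition state and a bond order of 0.36 for C7-O3. And the bonds that were there from the start? Partner A shows a bond order of 1.38 for C8-C9, a bond order of 1.41 for C4-C8 and a bond order of 1.45 for C9-C7. The carbonyl group of partner B shows a bond order of 1.43 for C6-O3. Each new bond can also be placed on its own scale. C4-C6 has covered 47% of the way to its product bond order, and C7-O3 has covered 36% of the way to its product bond order. On average the two forming bonds stand at 41% of their change in bond order. The optimised geometry also yields a synchronicity of 0.87 at the transition state. On the look of the saddle point, the blind forecast that the transition state would be central holds: the transition state is central.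

Has charge passed between the two molecules? Partner A has given up 0.21 e of charge at the transition state, and partner B has taken up 0.21 e of charge at the transition state.

That leaves the energy, and the question of what the climb is made of. Energies are given in enthalpy at B3LYP-D3(BJ)/def2-SVP in the gas phase and a barrier is counted from the separated molecules, unless something else is named. What does the whole step amount to, from one side of the arrow to the other? The two sides are separated by a reaction energy of -26.1 kcal/mol in enthalpy between the separate, relaxed molecules of the two sides at B3LYP-D3(BJ)/def2-SVP in the gas phase. What does it cost to bend each molecule into the shape it has at the saddle point? The electronic distortion energy of partner A at B3LYP-D3(BJ)/def2-SVP in the gas phase, 26.7 kcal/mol, is larger than that of partner B, 13.9 kcal/mol. Against those costs stands an electronic interaction energy of -24.7 kcal/mol between the two distorted partners at the transition state at B3LYP-D3(BJ)/def2-SVP in the gas phase. The 26.7 kcal/mol of electronic energy to distort partner A, the 13.9 kcal/mol of electronic energy to distort partner B and the electronic interaction energy of -24.7 kcal/mol between them add up to the barrier of 15.9 kcal/mol in electronic energy above the separated molecules at B3LYP-D3(BJ)/def2-SVP in the gas phase.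

One number remains to be asked for, the height of the climb in enthalpy. The calculation places the step at a barrier of 17.2 kcal/mol in enthalpy above the separated molecules at B3LYP-D3(BJ)/def2-SVP in the gas phase. The blind forecast of 25.0 kcal/mol for the barrier in enthalpy above the separated molecules at B3LYP-D3(BJ)/def2-SVP in the gas phase was 7.8 kcal/mol too high.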